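The bonds to be made in `CC[C:7]#[N+:9][CH2-:8].CC(C)(C)[C:5]#[CH:1]>>CC[C:7]1=[N:9][CH2:8][C:5](C(C)(C)C)=[CH:1]1` are C7-C1 and C8-C5. The step drawn here, read from left to right, is a 1,3-dipolar cycloaddition of a nitrile ylide to an alkyne.

The left side holds two molecules. In the nitrile ylide `CC[C:7]#[N+:9][CH2-:8]`, C7 carries an ethyl group and is triple-bonded to N9, which bears a formal positive charge; N9 is bonded to C8, a methylene carbon with a formal negative charge. The alkyne `CC(C)(C)[C:5]#[CH:1]` is terminal: C1 carries one hydrogen, C5 carries a tert-butyl group, and the two carbons are joined by the triple bond C1-C5. The right side holds one molecule, `CC[C:7]1=[N:9][CH2:8][C:5](C(C)(C)C)=[CH:1]1`, a five-membered ring of one nitrogen and four carbons. The new bond C7-C1 joins the ethyl-bearing carbon of the ylide to the hydrogen-bearing carbon of the alkyne, and the new bond C8-C5 joins the methylene end of the ylide to the carbon that bears the tert-butyl group. No bond is drawn as broken, and the product carries no formal charges. The former triple bond C1-C5 is drawn double in the ring, as is the carbon-nitrogen triple bond of the ylide.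

The comparison is of electronic energies in the gas phase; by reaction energy is meant the difference between the separate, relaxed molecules of the two sides; one set of geometries, optimised at B3LYP-D3(BJ)/def2-SVP, serves both levels. This step's reaction energy reads -93.2 kcal/mol at B3LYP-D3(BJ)/def2-SVP and -87.2 kcal/mol at B3LYP-D3(BJ)/def2-TZVP: the reaction energy shifts by +6.0 kcal/mol. Within the class, over 296 counted steps, the same change of level shifts the reaction energy by +5.6 kcal/mol in the median, by +5.1 kcal/mol to +6.4 kcal/mol in eight of ten; among those counted, this step lies inside that span. For a further step of this class, add 5.6 kcal/mol to the value at B3LYP-D3(BJ)/def2-SVP, and the result estimates that step's reaction energy at B3LYP-D3(BJ)/def2-TZVP, allowing 0.8 kcal/mol, as far as that span reaches from the median; the margin tells how well the one level can stand in for the other in this class, not how accurate either is. On this step: -93.2 kcal/mol plus 5.6 kcal/mol gives -87.6 kcal/mol, against -87.2 kcal/mol at B3LYP-D3(BJ)/def2-TZVP, 0.4 kcal/mol away, inside the margin. With the geometries unchanged, a better level, ωB97M-V/def2-TZVP, gives this step a reaction energy of -96.5 kcal/mol.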